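`[Pd+:1]<-1(<-[P:3](c2ccccc2)(CCC[P:6]1(c1ccccc1)c1ccccc1)c1ccccc1)[C@H:4]([CH2:5]c1c(C)cc(cc1)NC(=O)c1ncc(C(C)(C)C)nc1)C(=O)OC`

Two phosphorus atoms, P3 and P6, and the carbon C4 sit next to Pd1 in this step: `[Pd+:1]<-1(<-[P:3](c2ccccc2)(CCC[P:6]1(c1ccccc1)c1ccccc1)c1ccccc1)[C@H:4]([CH2:5]c1c(C)cc(cc1)NC(=O)c1ncc(C(C)(C)C)nc1)C(=O)OC>>[PdH+:1]<-1<-2(<-[P:6](c3ccccc3)(c3ccccc3)CCC[P:3]1(c1ccccc1)c1ccccc1)<-[CH:5](=[CH:4]2C(=O)OC)c1c(C)cc(cc1)NC(c1ncc(C(C)(C)C)nc1)=O`. The neural network potential OrbMol v2 provided both geometries and energies. Arrows in the drawing mark atoms through which ligands lend electrons to the metal, and neighbouring carbons with arrows are held side-on as one unit. The ligands of Pd1 at the start include bis(diphenylphosphino)propane. Each of P3 and P6 carries a pair of phenyl rings, and a saturated carbon chain joins them, closing a ring through Pd1. C4 is drawn as a stereocentre, with Pd1, C5, a methyl ester and a hydrogen around it. C5 holds H5, a second hydrogen and an aryl ring; that ring bears a methyl group and, opposite C5, an amide leading to a pyrazine ring with a tert-butyl group. In kind, the step is a beta-hydride elimination at cationic palladium. In the drawing Pd1-H5 forms while C5-H5 breaks; C5 joins Pd1 as part of the bound alkene. The ester stays on C4 and the aryl ring on C5 throughout.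

Does any contact at the start go undrawn? The drawing leaves it out, but at the start H5 and C5 are already held by Pd1, an agostic contact. What stands opposite each group across the metal? At the start C4 stands across Pd1 from P3, at the end the former H5 from P6; rearranged forms were left out. How do the groups lie on the alkene? The bound alkene ends with its two groups on opposite sides of the double bond. What charge sits on the complex, and what stands beside it? The system is a cation with one charge, treated without a counterion.

Take the moving atom first. At the start C5-H5 is 1.23 Å, at the saddle point 1.67 Å; Pd1-H5 moves from 1.58 Å at the saddle point to 1.56 Å at the end. The carbon framework comes next. At the start Pd1-C5 is 2.30 Å, at the saddle point 2.28 Å; at the start Pd1-C4 is 2.08 Å, at the saddle point 2.17 Å, at the end 2.32 Å. At the transition state C4-C5 reads 1.41 Å; it is 1.49 Å at the start and 1.37 Å at the end. The phosphorus atoms complete the picture. At the saddle point Pd1-P6 is 2.33 Å; it is 2.27 Å at the start and 2.39 Å at the end; Pd1-P3 comes to 2.28 Å in the transition state, against 2.32 Å at the start and 2.25 Å at the end.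

The energies come last. OrbMol v2 approximates ωB97M-V/def2-TZVPD; a small network taught at that level on like steps corrected its electronic energies. Zero-point energy is not part of the electronic energies, and a hydrogen moves in this step. Gas-phase electronic energy is meant, counted from the starting minimum, where nothing else is named. This step has a barrier of 3.3 kcal/mol in electronic energy. One starting conformer lies behind the barrier. The same saddle point carries 2.6 kcal/mol as the free energy of activation at 298 K and one atmosphere (low modes treated after Grimme). Thermal terms were taken from the potential without the correction. The step ends 2.5 kcal/mol below its start in electronic energy; in free energy at 298 K, the end minus the start is -2.2 kcal/mol.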